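I start with the drawing: `C[C:2](Br)=[CH2:3].Fc1cc(F)cc([C:4](=[O:1])[O:5][OH:6])c1>>C[C@:2]1(Br)[CH2:3][O:6]1.Fc1cc(F)cc([C:4]([OH:1])=[O:5])c1`. C2 carries a bromine atom and a methyl group. C3 is a bare methylene end. O6 is the terminal oxygen of the peroxy group and holds H6. O5 joins O6 to C4, and C4 also carries O1 and a ring with two fluorine atoms. As drawn, from left to right, this step is an epoxidation of an alkene by a peracid (the Prilezhaev reaction).

Now I list the changes. C3-O6 forms and C2-O6 forms, so C2, C3 and O6 close a three-membered ring in the product. C3-C2 drops to a single bond. O6-O5 breaks. O6-H6 breaks and H6-O1 forms, so the hydrogen ends up on O1. C4-O1 drops to a single bond, and O5-C4 rises to a double bond.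

I fix the structures next. The saddle point and the minima on both sides were optimised at B3LYP-D3(BJ)/def2-SVP, and every other level is a single point on those geometries. How high is the barrier at each level? How far apart do the numbers lie? The setting, unless another is named: electronic energy, B3LYP-D3(BJ)/def2-SVP, the gas phase; a barrier is measured from the separated molecules.

I begin with the level of the geometry, which shows a barrier in electronic energy above the separated molecules at B3LYP-D3(BJ)/def2-SVP in the gas phase that comes to 12.8 kcal/mol. The single points come next, and I take them one by one. The same hybrid family on its own small basis set brings a barrier in electronic energy above the separated molecules at B3LYP/6-31G(d)//B3LYP-D3(BJ)/def2-SVP in the gas phase that comes to 15.6 kcal/mol. Another functional gives a barrier in electronic energy above the separated molecules at PBE0-D3(BJ)/def2-SVP//B3LYP-D3(BJ)/def2-SVP in the gas phase that comes to 16.3 kcal/mol. Keeping that functional and changing the basis set, I get a barrier in electronic energy above the separated molecules at PBE0-D3(BJ)/def2-TZVP//B3LYP-D3(BJ)/def2-SVP in the gas phase that comes to 17.5 kcal/mol. On that same basis set, a different functional brings a barrier in electronic energy above the separated molecules at M06-2X/def2-TZVP//B3LYP-D3(BJ)/def2-SVP in the gas phase that comes to 28.0 kcal/mol. One more functional there leaves a barrier in electronic energy above the separated molecules at ωB97M-V/def2-TZVP//B3LYP-D3(BJ)/def2-SVP in the gas phase that comes to 24.4 kcal/mol.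

Now the two ends of the step. What does the reaction energy come to? I keep the same order. The level of the geometry has a reaction energy of -49.8 kcal/mol in electronic energy between the separate, relaxed molecules of the two sides at B3LYP-D3(BJ)/def2-SVP in the gas phase. Next I note a reaction energy of -48.5 kcal/mol in electronic energy between the separate, relaxed molecules of the two sides at B3LYP/6-31G(d)//B3LYP-D3(BJ)/def2-SVP in the gas phase. The third level has a reaction energy of -54.7 kcal/mol in electronic energy between the separate, relaxed molecules of the two sides at PBE0-D3(BJ)/def2-SVP//B3LYP-D3(BJ)/def2-SVP in the gas phase. The fourth shows a reaction energy of -52.0 kcal/mol in electronic energy between the separate, relaxed molecules of the two sides at PBE0-D3(BJ)/def2-TZVP//B3LYP-D3(BJ)/def2-SVP in the gas phase. The fifth brings a reaction energy of -54.2 kcal/mol in electronic energy between the separate, relaxed molecules of the two sides at M06-2X/def2-TZVP//B3LYP-D3(BJ)/def2-SVP in the gas phase. The sixth gives a reaction energy of -51.3 kcal/mol in electronic energy between the separate, relaxed molecules of the two sides at ωB97M-V/def2-TZVP//B3LYP-D3(BJ)/def2-SVP in the gas phase.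

That leaves the shifts of the barrier against the level of the geometry, and I take them in the same order. In electronic energy in the gas phase, the change from B3LYP-D3(BJ)/def2-SVP to B3LYP/6-31G(d)//B3LYP-D3(BJ)/def2-SVP raises the barrier, counted from the separated molecules, by 2.8 kcal/mol. I move to the next one. In electronic energy in the gas phase, the change from B3LYP-D3(BJ)/def2-SVP to PBE0-D3(BJ)/def2-SVP//B3LYP-D3(BJ)/def2-SVP raises the barrier, counted from the separated molecules, by 3.5 kcal/mol. Now the change of basis set. In electronic energy in the gas phase, the change from B3LYP-D3(BJ)/def2-SVP to PBE0-D3(BJ)/def2-TZVP//B3LYP-D3(BJ)/def2-SVP raises the barrier, counted from the separated molecules, by 4.7 kcal/mol. Two levels remain. In electronic energy in the gas phase, the change from B3LYP-D3(BJ)/def2-SVP to M06-2X/def2-TZVP//B3LYP-D3(BJ)/def2-SVP raises the barrier, counted from the separated molecules, by 15.2 kcal/mol. I close with the sixth. In electronic energy in the gas phase, the change from B3LYP-D3(BJ)/def2-SVP to ωB97M-V/def2-TZVP//B3LYP-D3(BJ)/def2-SVP raises the barrier, counted from the separated molecules, by 11.6 kcal/mol.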